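What is the barrier of the step below, and how does its value depend on the kind of energy quoted?

The step as drawn is `c1ccc([C:2]#[N+:8][S-:3])cc1.CS[C:6]#[CH:4]>>CS[c:6]1[s:3][n:8][c:2](-c2ccccc2)[cH:4]1`. C2 carries a phenyl ring and is bonded to N8, which bears a positive formal charge; S3, at the end of that chain, bears a negative one. In the alkyne, C6 carries a methylthio group and C4 carries a hydrogen. Two bonds form, C2-C4 and S3-C6. The product contains a five-membered ring.

The step drawn here, read from left to right, is a 1,3-dipolar cycloaddition of a nitrile sulfide to an alkyne.

The forecaster reasoned that this dipole was reactive and weakly stabilized. It also reasoned that the gap between its frontier orbitals and those of the substituted alkyne was small. A barrier of moderate height should go with such a gap. The forecaster thought that turning two pi bonds into two sigma bonds and building an aromatic ring would make the reaction strongly exothermic. It expected a very large negative reaction energy.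

The height of the barrier comes from the calculation, and energies are given in electronic energy at ωB97M-V/def2-TZVP//B3LYP-D3(BJ)/def2-SVP in the gas phase and a barrier is counted from the separated molecules, unless something else is named. The calculation gives the step a barrier of 10.0 kcal/mol above the separated molecules, in electronic energy at ωB97M-V/def2-TZVP//B3LYP-D3(BJ)/def2-SVP in the gas phase. The blind forecast of 11.0 kcal/mol for the barrier in electronic energy above the separated molecules at ωB97M-V/def2-TZVP//B3LYP-D3(BJ)/def2-SVP in the gas phase proved 1.0 kcal/mol too high, which counts as a hit.

The same saddle point can be quoted in other kinds of energy. The first correction in the series yields a barrier of 10.3 kcal/mol above the separated molecules, in electronic energy with zero-point energy at ωB97M-V/def2-TZVP//B3LYP-D3(BJ)/def2-SVP in the gas phase. Enthalpy comes next, with a barrier of 10.2 kcal/mol above the separated molecules, in enthalpy at ωB97M-V/def2-TZVP//B3LYP-D3(BJ)/def2-SVP in the gas phase. The step then shows a barrier of 21.9 kcal/mol above the separated molecules, in free energy (harmonic, 1 atm) at ωB97M-V/def2-TZVP//B3LYP-D3(BJ)/def2-SVP in the gas phase. Going from electronic energy to free energy (harmonic, 1 atm) at B3LYP-D3(BJ)/def2-SVP in the gas phase raises the barrier, counted from the separated molecules, by 11.9 kcal/mol.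

The treatment of low modes after Grimme gives each vibration an entropy between that of a harmonic oscillator and that of a free rotor, closer to the rotor the softer the vibration, while zero-point energy and enthalpy stay harmonic. That treatment yields a barrier of 22.8 kcal/mol above the separated molecules, in free energy (low modes after Grimme, 1 atm) at ωB97M-V/def2-TZVP//B3LYP-D3(BJ)/def2-SVP in the gas phase.

The standard state is the remaining choice. The harmonic route then yields a barrier of 20.0 kcal/mol above the separated molecules, in free energy (harmonic, 1 M) at ωB97M-V/def2-TZVP//B3LYP-D3(BJ)/def2-SVP in the gas phase. The route after Grimme yields a barrier of 20.9 kcal/mol above the separated molecules, in free energy (low modes after Grimme, 1 M) at ωB97M-V/def2-TZVP//B3LYP-D3(BJ)/def2-SVP in the gas phase. Going from electronic energy to free energy (low modes after Grimme, 1 M) at B3LYP-D3(BJ)/def2-SVP in the gas phase raises the barrier, counted from the separated molecules, by 10.9 kcal/mol.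

The last question is where the step leads. The path shows a -80.8 kcal/mol reaction energy between the minima at the two ends of the path, in electronic energy at ωB97M-V/def2-TZVP//B3LYP-D3(BJ)/def2-SVP in the gas phase. The geometry method gives a -73.5 kcal/mol reaction energy between the minima at the two ends of the path, in electronic energy at B3LYP-D3(BJ)/def2-SVP in the gas phase. The two sides show a -86.5 kcal/mol reaction energy between the separate, relaxed molecules of the two sides, in electronic energy at ωB97M-V/def2-TZVP//B3LYP-D3(BJ)/def2-SVP in the gas phase. The blind forecast of -68.0 kcal/mol for the reaction energy in electronic energy between the separate, relaxed molecules of the two sides at ωB97M-V/def2-TZVP//B3LYP-D3(BJ)/def2-SVP in the gas phase proved 18.5 kcal/mol too high.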